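`COC(=O)[N-:7][N+:9](C)=[CH2:5].C[CH:1]=[CH2:4]`

Both reactions start from the same dipole, `[CH2:5]=[N+:9](C)[N-:7]C(=O)OC`, in which the methylene carbon C5 is doubly bonded to the cationic N9, N9 carries a methyl group, and the anionic N7 carries the ester group. The partner is a terminal alkene with a methylene end, C4, and a substituted carbon, C1. The group on C1 is what varies: a methyl group in the methyl member, `[CH2:4]=[CH:1]C`, and a carbamoyl group in the carbamoyl member, `[CH2:4]=[CH:1]C(N)=O`. Two bonds form, C5-C1 and N7-C4. The varied group therefore stands directly on an atom that gains a bond. The products, `COC(=O)N1C[C@H](C)CN1C` and `COC(=O)N1C[C@@H](C(N)=O)CN1C`, each contain a five-membered ring.

From these structures the forecaster reasoned that the amide on C1 would act as a conjugating acceptor and lower the alkene's empty orbital. It reasoned that the anionic nitrogen would keep the dipole's occupied orbital fairly high. The methyl group should offer only weak donation and no conjugating acceptor. The forecaster concluded that the methyl member would have the higher barrier, and it guessed a definite gap between the two.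

Barriers are counted from the separated molecules; unless something else is named they are given in electronic energy, in the gas phase, at ωB97M-V/def2-TZVP//B3LYP-D3(BJ)/def2-SVP. On the direction of the effect, the blind forecast that the carbamoyl member would have the lower barrier holds: the barrier in electronic energy above the separated molecules at ωB97M-V/def2-TZVP//B3LYP-D3(BJ)/def2-SVP in the gas phase for the methyl member, 8.6 kcal/mol, is higher than that for the carbamoyl member, -1.2 kcal/mol. The blind forecast of 5.0 kcal/mol for the gap by which the carbamoyl member would lie below the other, both barriers taken in electronic energy above the separated molecules at ωB97M-V/def2-TZVP//B3LYP-D3(BJ)/def2-SVP in the gas phase, came out 4.8 kcal/mol too small. Read from one member to the other, the barrier in electronic energy above the separated molecules at ωB97M-V/def2-TZVP//B3LYP-D3(BJ)/def2-SVP in the gas phase of the carbamoyl member lies 9.8 kcal/mol below that of the methyl member.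

Next come the two transition states, taken bond by bond. Charges are IAO charges and bond orders are Wiberg bond orders in the IAO basis, at B3LYP-D3(BJ)/def2-SVP. The question opens at the carbon that bears the varied group, C1, with its new bond to C5. C5-C1 at the transition state of the carbamoyl member, 2.41 Å, is longer than that bond at the transition state of the methyl member, 2.26 Å. The other new bond joins N7 to C4, at the methylene end of the alkene. N7-C4 at the transition state of the methyl member, 2.26 Å, is longer than that bond at the transition state of the carbamoyl member, 2.09 Å. As for the position along the path, the transition state is early in both members. At the end of the step, the reaction energy in electronic energy between the separate, relaxed molecules of the two sides at ωB97M-V/def2-TZVP//B3LYP-D3(BJ)/def2-SVP in the gas phase for the methyl member, -51.6 kcal/mol, and that for the carbamoyl member, -51.8 kcal/mol, are about the same. The same two transition states also give a second pair of barriers: the barrier in electronic energy above the separated molecules at B3LYP-D3(BJ)/def2-SVP in the gas phase for the carbamoyl member, -6.8 kcal/mol, is lower than that for the methyl member, 3.0 kcal/mol.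

The charges on the four atoms that gain bonds remain to be compared. At the substituted carbon, the charge on C1 at the transition state of the methyl member, -0.17 e, is more positive than that at the transition state of the carbamoyl member, -0.27 e. Its partner in the new bond comes next: the charge on C5 at the transition state of the methyl member, -0.16 e, and that at the transition state of the carbamoyl member, -0.15 e, are about the same. On the nitrogen terminus, the charge on N7 at the transition state of the carbamoyl member, -0.28 e, is more positive than that at the transition state of the methyl member, -0.31 e. At the methylene end of the alkene, the charge on C4 at the transition state of the methyl member, -0.23 e, is more negative than that at the transition state of the carbamoyl member, -0.19 e. Which of these charges goes along with the barrier in this pair?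

In this pair the lower barrier in electronic energy above the separated molecules at ωB97M-V/def2-TZVP//B3LYP-D3(BJ)/def2-SVP in the gas phase goes with the less negative charge on C4 at the transition state.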